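An azido group on a ring carbon, right beside a ring nitrogen: that was the first thought on seeing the structures, `Clc1cccc(-c2cnc[c:8]([N:1]=[N+:7]=[N-:5])[n:9]2)c1>>Clc1cccc(-c2cnc[c:8]3[n:1][n:7][n:5][n:9]23)c1`. As drawn, from left to right, this step is an azide-tetrazole ring closure.

The drawing supplies the frame. The reactant has a six-membered ring with two ring nitrogens, and the second of these lies across the ring from N9. N9 is bonded to C8 and to the ring carbon that bears the meta-chlorophenyl group. The chain N1, N7, N5 hangs from C8, with a formal positive charge on N7 and a formal negative charge on N5. Neither atom has a formal charge in the product. One bond forms as drawn, N9-N5. The product has a five-membered ring fused to the six-membered ring.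

From these structures one would expect N9 to offer its lone pair to N5. The forecaster pictured the chain bending away from linear while N5 moved toward N9. It reasoned that the electrons would mostly be redistributed within the emerging ring. The forecaster argued that the ring with two nitrogens would be electron poor, so the lone pair on N9 should be less available than in a ring with one nitrogen. It thought the meta-chlorophenyl group should withdraw inductively and diminish that donation slightly. The chain would have to rotate to bring N5 near N9, and that turn should add a conformational cost to the climb from the lowest reactant minimum. The forecaster concluded that the electron-poor ring should nudge the barrier upward. The forecaster judged that the forming bond would be stretched beyond its final length at the transition state, yet clearly engaged. It expected the reaction to be modestly exothermic or nearly thermoneutral, and it reasoned that the transition state should be central.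

With that the reasoning from the drawing ends, and the computed path begins. Here the level is M06-2X/def2-TZVP//B3LYP-D3(BJ)/def2-SVP in the gas phase, energies are told in electronic energy and a barrier is measured from the reactant at its lowest located minimum, save where something else is named. The calculation locates a saddle point with a single imaginary frequency of 306i cm-1. On the shape of the route, the path runs in one stage. The step comes with a 0.8 kcal/mol reaction energy at M06-2X/def2-TZVP//B3LYP-D3(BJ)/def2-SVP in the gas phase, in electronic energy, between the reactant and the product, each at its lowest located minimum.

Two models of one solvent give this account: at B3LYP-D3(BJ)/def2-SVP, in electronic energy, a conductor-like polarizable continuum model of acetonitrile in place of the gas phase moves the barrier, counted from the reactant at its lowest located minimum, by 0.8 kcal/mol: the two values count as about the same; and at B3LYP-D3(BJ)/def2-SVP, in electronic energy, the SMD (solvation model based on density) continuum model of acetonitrile in place of the gas phase lowers the barrier, counted from the reactant at its lowest located minimum, by 1.7 kcal/mol. Then the same two kinds of model for a second solvent: at B3LYP-D3(BJ)/def2-SVP, in electronic energy, a conductor-like polarizable continuum model of toluene in place of the gas phase moves the barrier, counted from the reactant at its lowest located minimum, by 0.4 kcal/mol: the two values count as about the same; and at B3LYP-D3(BJ)/def2-SVP, in electronic energy, the SMD (solvation model based on density) continuum model of toluene in place of the gas phase lowers the barrier, counted from the reactant at its lowest located minimum, by 1.1 kcal/mol.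

The height of the barrier is the next question, and the choice of functional and basis set enters here. Keeping the structures of the saddle point and of the minima on both sides as B3LYP-D3(BJ)/def2-SVP gave them, the barrier in electronic energy above the reactant at its lowest located minimum in the gas phase is 21.7 kcal/mol at B3LYP-D3(BJ)/def2-SVP, 19.4 kcal/mol at B3LYP/6-31G(d), 20.9 kcal/mol at ωB97M-V/def2-TZVP, 23.3 kcal/mol at ωB97X-D/def2-SVP and 24.1 kcal/mol at M06-2X/def2-TZVP. The blind forecast of 24.0 kcal/mol for the barrier in electronic energy above the reactant at its lowest located minimum at M06-2X/def2-TZVP//B3LYP-D3(BJ)/def2-SVP in the gas phase was 0.1 kcal/mol too low, which counts as a hit.

Now the distance across the closing gap. The calculation has an N9-N5 distance of 1.35 Å at the product end of the path. Its counterpart is an N9-N5 distance of 1.93 Å at the transition state. The forecast of 1.95 Å for N9-N5 was 0.02 Å too long, which counts as a hit.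

The electrons of the closing ring remain to be followed, and the charges are IAO charges and the bond orders are of Wiberg's kind, in the IAO basis, at B3LYP-D3(BJ)/def2-SVP. The atom N9 carries -0.31 e on N9 at the reactant end of the path, beside -0.16 e on N9 at the transition state. The atom N5 carries -0.12 e on N5 at the reactant end of the path, beside -0.08 e on N5 at the transition state.

The bonds around the closing ring then give the measure of progress. The saddle point has N9-N5 with a bond order of 0.50, C8-N1 with a bond order of 1.21 and N7-N5 with a bond order of 2.05. N9-N5 has covered 40% of the way to its product bond order.

That leaves the place of the saddle point along the path. The blind forecast that the transition state would be central holds: the transition state is central.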